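`C/[N:6]=[CH:7]/[CH:9]=[C:4](/c1ccncc1)[CH3:2]`

Question: how high is the barrier for moving H2 from C2 to N6 in the structure below, and what does each of three levels of theory give for it?

Answer: C2 is a methyl carbon bound to C4, and H2 is one of its three hydrogens. C4 also carries a pyridine ring and is double-bonded to C9. C9 is joined to C7, and C7 is double-bonded to N6, which bears a methyl group of its own. Counting along the chain gives C2, C4, C9, C7 and N6, so H2 travels between the two ends of a chain of five atoms. The reaction as drawn is `C/[N:6]=[CH:7]/[CH:9]=[C:4](/c1ccncc1)[CH3:2]>>C[NH:6]/[CH:7]=[CH:9]\[C:4](c1ccncc1)=[CH2:2]`. As drawn, from left to right, this step is a [1,5] sigmatropic shift of hydrogen from a methyl group, cis to the imine carbon and facing the lone pair of nitrogen, to the nitrogen of a 1-azadiene, giving a dienamine.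

Reading the two sides against each other, H2-N6 forms and H2-C2 breaks. In the same step, C2-C4 and C9-C7 each rise to a double bond, while C4-C9 and C7-N6 each drop to a single bond. The product has a methylene end at C2, the pyridine ring is still on C4, and N6 now carries the former H2 beside its methyl group.

The saddle point and the minima on both sides were optimised at B3LYP-D3(BJ)/def2-SVP, and every other level here is a single point on those structures. Three questions are open. How much energy does the saddle point cost? Where does the product lie relative to the reactant? How far does the barrier differ at each of the other levels?

For the energies that come next, unless the sentence names something else, read every energy as electronic energy at B3LYP-D3(BJ)/def2-SVP in the gas phase and every barrier as measured from the reactant at its lowest located minimum. The climb from the reactant to the saddle point comes out as a 26.8 kcal/mol barrier at B3LYP-D3(BJ)/def2-SVP in the gas phase, in electronic energy, above the reactant at its lowest located minimum. For the whole step from reactant to product, the calculation finds a reaction energy of 3.1 kcal/mol at B3LYP-D3(BJ)/def2-SVP in the gas phase, in electronic energy, between the reactant and the product, each at its lowest located minimum.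

The single points start with PBE0-D3(BJ)/def2-TZVP. On the same structures, the saddle point stands at a 27.0 kcal/mol barrier at PBE0-D3(BJ)/def2-TZVP//B3LYP-D3(BJ)/def2-SVP in the gas phase, in electronic energy, above the reactant at its lowest located minimum. The product end of the step comes to a reaction energy of 3.7 kcal/mol at PBE0-D3(BJ)/def2-TZVP//B3LYP-D3(BJ)/def2-SVP in the gas phase, in electronic energy, between the reactant and the product, each at its lowest located minimum. As for the shift, in electronic energy in the gas phase, the change from B3LYP-D3(BJ)/def2-SVP to PBE0-D3(BJ)/def2-TZVP//B3LYP-D3(BJ)/def2-SVP moves the barrier, counted from the reactant at its lowest located minimum, by 0.2 kcal/mol: the two values count as about the same.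

The remaining level is ωB97X-D/def2-SVP. Here the calculation has a 27.8 kcal/mol barrier at ωB97X-D/def2-SVP//B3LYP-D3(BJ)/def2-SVP in the gas phase, in electronic energy, above the reactant at its lowest located minimum. The product end of the step comes to a reaction energy of 2.2 kcal/mol at ωB97X-D/def2-SVP//B3LYP-D3(BJ)/def2-SVP in the gas phase, in electronic energy, between the reactant and the product, each at its lowest located minimum. As for the shift, in electronic energy in the gas phase, the change from B3LYP-D3(BJ)/def2-SVP to ωB97X-D/def2-SVP//B3LYP-D3(BJ)/def2-SVP moves the barrier, counted from the reactant at its lowest located minimum, by 1.0 kcal/mol: the two values count as about the same.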